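`C[C@H:2]1[CH2:9][C:5](C(F)F)=[N:8]1`

A methyl group and one hydrogen sit on C2, and a difluoromethyl group sits on C5, in the reaction `C[C@H:2]1[CH2:9][C:5](C(F)F)=[N:8]1>>C/[CH:2]=[N:8]\[C:5](C(F)F)=[CH2:9]`. As drawn, from left to right, this step is a four-electron ring opening of a 1-azetine. The reactant `C[C@H:2]1[CH2:9][C:5](C(F)F)=[N:8]1` is a four-membered ring of three carbons and one nitrogen, closed through C2, C9, C5 and N8 in that sequence. C2 is the one stereocentre of the molecule, drawn with a defined configuration: besides its methyl group and hydrogen, it is bonded to C9 and N8. C9 is a methylene carbon with two hydrogens and no other substituent, and its two ring neighbours are C2 and C5. C5 carries the difluoromethyl group, whose carbon bears two fluorines and one hydrogen, and it is joined to N8 by the one double bond of the ring. N8 bears no substituent, and its two neighbours are C5 and C2. Neither the reactant nor the product carries a formal charge on any atom.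

Four bonds change among these four ring atoms, all in the same step. C9-C2 breaks, and no bond forms between atoms that were previously unbonded. C9-C5 rises to a double bond. N8-C2 rises to a double bond. C5-N8 drops to a single bond. The methyl and difluoromethyl groups stand outside this set of bonds and stay on their carbons. The product `[CH2:9]=[C:5](/[N:8]=[CH:2]\C)C(F)F` is an open chain in which C9 is a methylene end doubly bonded to C5, C2 is an imine carbon bearing the methyl group and one hydrogen and is no longer a stereocentre, and N8 links the two double bonds.

Both barriers count from the reactant at its lowest located minimum, at B3LYP-D3(BJ)/def2-SVP, with geometries and harmonic frequencies of that level, as an ideal gas at 298.15 K and 1 atm; in this class one molecule passes through the saddle point. From electronic to Gibbs free energy a barrier adds three changes: zero-point energy, thermal enthalpy, and entropy times minus the temperature. This reaction's barrier: 37.8 kcal/mol in electronic energy, 36.1 kcal/mol in free energy; the correction is -1.7 kcal/mol. 329 reactions of the class are counted: their median correction is -1.6 kcal/mol, and four of five run from -2.4 kcal/mol to -1.1 kcal/mol; here it lies inside that range. Taking 1.6 kcal/mol off the electronic barrier of each of these reactions gave the one in free energy to within 0.8 kcal/mol in at least four cases in five: the margin to keep. For this reaction the median correction gives 36.2 kcal/mol, the computed barrier 36.1 kcal/mol: a gap of 0.1 kcal/mol, inside the margin.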